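Reading the drawing: `[F:8][C:7][F:2].CC[C:6]#[C:5]CC#N>>CC[C:6]1=[C:5](CC#N)[C@:7]1([F:8])[F:2]`. C6 carries an ethyl group. C5 carries a cyanomethyl group, with a methylene between C5 and the cyano group. C7 bears F8 and F2 and nothing else. The bonds C7-C6 and C7-C5 form, and C6-C5 is drawn double in the product.

As drawn, from left to right, this step is an addition of a singlet carbene to an alkyne (a cyclopropene forms).

What to look for from the structures alone? One would expect the main interaction to be donation from the alkyne pi bond into the empty p orbital of the carbene. The forecaster reasoned that the fluorines feed electron density into that orbital. It thought this carbene less greedy than a bare carbene. It also judged alkynes to be poorer donors than alkenes, and it concluded that both facts would push the barrier up. The ethyl group should ease approach, and the cyanomethyl group should only slightly deplete the pi system.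

For the energy of the whole step, the forecaster reasoned that two new sigma bonds would outweigh the lost pi bond. It expected the three-membered ring with its double bond to cost a good deal. It argued that fluorine's stabilisation of the free carbene would also reduce the energy released. The forecaster concluded that the step would be downhill, and it expected much less release than for a simple carbene addition to an alkene.

Now the numbers. The level is ωB97M-V/def2-TZVP//B3LYP-D3(BJ)/def2-SVP in the gas phase and the energies are given in electronic energy, unless something else is named; a barrier is counted from the separated molecules.

The calculation finds a 6.8 kcal/mol barrier in electronic energy above the separated molecules at ωB97M-V/def2-TZVP//B3LYP-D3(BJ)/def2-SVP in the gas phase.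

The blind forecast of 14.0 kcal/mol for the barrier in electronic energy above the separated molecules at ωB97M-V/def2-TZVP//B3LYP-D3(BJ)/def2-SVP in the gas phase lies 7.2 kcal/mol over the calculated value.

Next kind of energy: the zero-point correction gives a 7.6 kcal/mol barrier in electronic energy with zero-point energy above the separated molecules at ωB97M-V/def2-TZVP//B3LYP-D3(BJ)/def2-SVP in the gas phase. Enthalpy stands at a 7.2 kcal/mol barrier in enthalpy above the separated molecules at ωB97M-V/def2-TZVP//B3LYP-D3(BJ)/def2-SVP in the gas phase.

The free energy of activation is the free-energy gap between the saddle point and the starting state, the quantity that enters the rate constant.

The harmonic treatment gives a 19.3 kcal/mol barrier in free energy (harmonic, 1 atm) above the separated molecules at ωB97M-V/def2-TZVP//B3LYP-D3(BJ)/def2-SVP in the gas phase. With the low modes treated after Grimme, the count is a 19.7 kcal/mol barrier in free energy (low modes after Grimme, 1 atm) above the separated molecules at ωB97M-V/def2-TZVP//B3LYP-D3(BJ)/def2-SVP in the gas phase. Changing the standard state as well brings a 17.8 kcal/mol barrier in free energy (low modes after Grimme, 1 M) above the separated molecules at ωB97M-V/def2-TZVP//B3LYP-D3(BJ)/def2-SVP in the gas phase.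

Then the question of where to start counting. The alternative zero is the complex of the two partners, the minimum at the reactant end of the path. Counted from the complex of the two partners the barrier in electronic energy at B3LYP-D3(BJ)/def2-SVP in the gas phase is 5.6 kcal/mol higher than counted from the separated molecules. Keep basis-set superposition in mind: with a double-zeta basis, partners that sit close use each other's basis functions, so the complex and the saddle point both come out a few kcal/mol too low relative to the separated molecules.

Now the same saddle point, seen from that minimum. The climb comes out as a 10.1 kcal/mol barrier in electronic energy above the complex of the two partners at ωB97M-V/def2-TZVP//B3LYP-D3(BJ)/def2-SVP in the gas phase. The matching Grimme count is an 11.7 kcal/mol barrier in free energy (low modes after Grimme, 1 M) above the complex of the two partners at ωB97M-V/def2-TZVP//B3LYP-D3(BJ)/def2-SVP in the gas phase.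

Last, where the step leads. The calculation arrives at a reaction energy in electronic energy between the separate, relaxed molecules of the two sides at ωB97M-V/def2-TZVP//B3LYP-D3(BJ)/def2-SVP in the gas phase that comes to -52.3 kcal/mol.

The blind forecast of -36.0 kcal/mol for the reaction energy in electronic energy between the separate, relaxed molecules of the two sides at ωB97M-V/def2-TZVP//B3LYP-D3(BJ)/def2-SVP in the gas phase lies 16.3 kcal/mol over the calculated value.

The path itself has a reaction energy in electronic energy between the minima at the two ends of the path at ωB97M-V/def2-TZVP//B3LYP-D3(BJ)/def2-SVP in the gas phase that comes to -48.6 kcal/mol.

The geometry method has a reaction energy in electronic energy between the minima at the two ends of the path at B3LYP-D3(BJ)/def2-SVP in the gas phase that comes to -52.4 kcal/mol.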